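`N[CH:4]=[O:5].C=[CH:6][N:8](N)[NH2:7]`

On the carbonyl carbon C4 of `N[CH:4]=[O:5]` sit an amino group and one hydrogen, and O5 is joined to C4 by a double bond. In `C=[CH:6][N:8](N)[NH2:7]` the nitrogen N8 carries three groups: a vinyl group bound through C6, a plain amino group, and the amino nitrogen N7, which holds H7 as one of its two hydrogens. C6 is the inner carbon of the vinyl group, next to its methylene end.

The reaction as drawn is `N[CH:4]=[O:5].C=[CH:6][N:8](N)[NH2:7]>>C=[CH:6][CH:4](N)[OH:5].[H]/[N:7]=[N:8]\N`. Two bonds form and two break. C6-C4 is a new bond and H7-O5 is a new bond, while N8-C6 breaks and N7-H7 breaks. C4-O5 drops to a single bond, and N8-N7 rises to a double bond. The vinyl group passes from N8 to C4, and H7 passes from N7 to O5. In `C=[CH:6][CH:4](N)[OH:5]` the carbon C4 holds the vinyl group, the amino group, its hydrogen and a hydroxyl group. In `[H]/[N:7]=[N:8]\N` N7 keeps one hydrogen and N8 keeps its amino group. The reacting atoms C6, C4, O5, H7, N7 and N8 form a ring of six atoms at the transition state.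

What should one look for from these structures alone? The forecaster reasoned that C6 would be a poor attacker and that the amino group on C4 would blunt the carbonyl. It judged that attack of C6 on C4 would become feasible only once O5 had taken up H7 and the new nitrogen-nitrogen double bond had begun to push C6 off N8. The forecaster expected N7-H7 to change before C6-C4. It reasoned that the carbon skeleton would be the hard part of the rearrangement, so the transition state should be late. The path should run in two stages, with the hydrogen moving in the first and the carbon atoms in the second. The forecaster argued that the new double bond would repay only part of the cost of breaking a carbon-nitrogen bond at C6 and making a carbon-carbon bond at a weak carbonyl. It inferred a barrier from that cost.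

One convention covers the energies from here on: barriers are counted from the complex of the two partners; unless something else is named they are given in electronic energy, in the gas phase, at B3LYP-D3(BJ)/def2-SVP. Likewise, by bond order is meant the Wiberg bond order in the IAO basis. Where do C6-C4, H7-O5, N8-C6 and N7-H7 stand at the start of the stretch? At 1% of the stretch of the path in which the bonds change the electronic energy at B3LYP-D3(BJ)/def2-SVP in the gas phase is 20.1 kcal/mol above the complex of the two partners, with C6-C4 at 2.67 Å (bond order 0.01), H7-O5 at 1.78 Å (0.07), N8-C6 at 1.50 Å (1.00), N7-H7 at 1.02 Å (0.84).

Where on this stretch does the saddle point lie? The transition state comes at 62% of the stretch of the path in which the bonds change. How do the same bonds stand at that point? At 62% of the stretch of the path in which the bonds change the electronic energy at B3LYP-D3(BJ)/def2-SVP in the gas phase is 67.6 kcal/mol above the complex of the two partners, with C6-C4 at 2.13 Å (bond order 0.38), H7-O5 at 1.43 Å (0.24), N8-C6 at 2.31 Å (0.29), N7-H7 at 1.11 Å (0.65). How high is the climb to it? It comes out as a 67.6 kcal/mol barrier in electronic energy above the complex of the two partners at B3LYP-D3(BJ)/def2-SVP in the gas phase. Beside it stands a 76.7 kcal/mol barrier in electronic energy above the complex of the two partners at ωB97M-V/def2-TZVP//B3LYP-D3(BJ)/def2-SVP in the gas phase. On the height, the blind forecast of 38.0 kcal/mol for the barrier in electronic energy above the complex of the two partners at B3LYP-D3(BJ)/def2-SVP in the gas phase lies 29.6 kcal/mol under the calculated value. The blind forecast that the transition state would be late does not hold: judged by how far the bond changes have come, the transition state is central.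

Do the bonds change together or one after the other? Take the two bonds at C6. N8-C6 reaches half of its change at 42% of the stretch of the path in which the bonds change. For the bond that forms at C6, C6-C4 reaches half of its change at 66% of that stretch. Along the path C6-C4 lags behind N8-C6. Now the two bonds at H7. Along the path H7-O5 lags behind N8-C6, and along the path N7-H7 lags behind N8-C6. Along the path N7-H7 and H7-O5 change together. On the sequence, the blind forecast that N7-H7 would change before C6-C4 along the path has the numbers leaning against it: at the transition state they put C6-C4 ahead, though not by enough on every measure for a firm call. As for the form of the path, the forecast that the path would run in two stages does not hold: the path has a single stage.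

Where do C6-C4, H7-O5, N8-C6 and N7-H7 stand close to the far end of the stretch? At 98% of the stretch of the path in which the bonds change the electronic energy at B3LYP-D3(BJ)/def2-SVP in the gas phase is 27.6 kcal/mol above the complex of the two partners, with C6-C4 at 1.63 Å (bond order 0.92), H7-O5 at 0.99 Å (0.72), N8-C6 at 2.55 Å (0.02), N7-H7 at 1.64 Å (0.16). The point at 98% of that stretch is not the path's end: its energy stands 12.8 kcal/mol above the minimum at the product end of the path. The calculation gives a reaction energy in electronic energy between the minima at the two ends of the path at B3LYP-D3(BJ)/def2-SVP in the gas phase that comes to 14.8 kcal/mol.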